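`C/[N:6]=[N+:9](\[C:7]#N)[N-:2]C`

Three groups sit on the chain of three nitrogen atoms in the reactant: a methyl group on each of the end atoms, N6 and N2, and a cyano group on the central atom, N9, attached through its carbon atom C7. The step as drawn is `C/[N:6]=[N+:9](\[C:7]#N)[N-:2]C>>C/[N:6]=[N:9]/[N:2](C)[C:7]#N`. By its class are meant the steps of two public data sets, computed anew, that share its pattern of bonds formed, broken and changed in order between the same elements. In the reactant, N9 has three neighbours, N6, N2 and C7, and carries a formal positive charge. Next to it, N2 carries a formal negative charge and has two neighbours, N9 and its methyl group. The other end atom, N6, is joined to N9 by a double bond, and that double bond is drawn in both structures. The two formal charges therefore stand on adjacent atoms of an overall neutral molecule. The reactant and the product are isomers, and the cyano group is the one group that changes its position. Its carbon atom C7 passes from the central nitrogen atom to the neighbouring end of the chain: the N2-C7 bond forms and the N9-C7 bond breaks. C7 keeps its triple bond to the cyano nitrogen atom throughout, and both methyl groups remain on their nitrogen atoms. The single bond between N2 and N9 is drawn in both structures. What is new in the product is the bond from N2 to the cyano group: N2 now bears its methyl group and the cyano group besides N9, N9 has two neighbours, and every atom is formally neutral. Geometries from B3LYP-D3(BJ)/def2-SVP; on them electronic energies in the gas phase, barriers from the minimum at the reactant end of the path. Between B3LYP/def2-SVP and B3LYP-D3(BJ)/def2-SVP this step's barrier moves by +0.4 kcal/mol: from 36.3 kcal/mol to 36.7 kcal/mol. Among the 59 steps of its class computed alike the median move is +0.3 kcal/mol; between -0.6 kcal/mol and +0.7 kcal/mol lie eight of ten: this step lies inside that span. A small median move, +0.3 kcal/mol: what counts on a next step of this class computed alike is the allowance, 0.9 kcal/mol around the barrier at B3LYP/def2-SVP with the median added: it held in eight of ten or more of these steps. For this step too the sum came within the allowance: 36.6 kcal/mol, 0.1 kcal/mol from its barrier at B3LYP-D3(BJ)/def2-SVP; with nothing added the two barriers lie 0.4 kcal/mol apart; this step is itself among the 59 steps counted.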